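In `C[C:9]#[N+:1][O-:4].O=C/[CH:6]=[CH:2]/c1ccco1>>C[C:9]1=[N:1][O:4][C@H:2](c2ccco2)[C@H:6]1C=O` a methyl group sits on C9, the carbon end of the nitrile oxide, and the chain runs on from C9 through N1 to O4. N1 carries a formal positive charge, O4 a formal negative charge, and C9 is triply bonded to N1. The partner is an alkene drawn trans: C6 carries a formyl group, C2 carries a furan ring through the ring carbon next to the furan oxygen, and each of these two alkene carbons has one hydrogen. The formyl carbonyl, the double bond C6-C2 and the furan ring make up one unbroken run of alternating double and single bonds. The reacting ends are thus plain to see: C9 and O4 stand at the two ends of a three-atom unit, and C6 and C2 are the two atoms of a double bond. How do these ends pair up? Either alkene carbon can meet C9, which leaves two pairings. The product as drawn has C9 bonded to C6 and O4 bonded to C2, so the formyl group ends up on the carbon next to C9 and the furan ring on the carbon next to O4. C9-C6 forms and O4-C2 forms in the same step. The product holds a five-membered ring of C9, N1, O4, C2 and C6. C6-C2 drops to a single bond, and the run of alternating bonds is cut there: the formyl group and the furan ring now stand on separate saturated carbons. C9 keeps its methyl group, the formal charges on N1 and O4 are gone, and C2 and C6 are drawn as stereocentres, each with its one hydrogen. At the saddle point the reacting atoms form a ring of five atoms, and the formyl carbonyl is s-trans to the reacting double bond C6-C2.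

Energies are electronic, at B3LYP-D3(BJ)/def2-SVP; the barrier is counted from the complex of the two partners; each number in a solvent rests on single points at the gas-phase geometries and is set against the gas phase; 0.5 kcal/mol or less counts as about the same. For this cycloaddition the calculation gives a barrier of 14.8 kcal/mol in the gas phase. For acetonitrile, the conductor-like model raises the barrier by 0.7 kcal/mol; SMD raises it by 0.7 kcal/mol. For toluene, the conductor-like model raises the barrier by 0.3 kcal/mol; SMD raises it by 0.8 kcal/mol: the first counts as about the same as in the gas phase. In the conductor-like model the barrier comes out about the same in acetonitrile and in toluene: 0.4 kcal/mol apart. The charges are IAO charges. The labelled atoms are C9, N1 and O4 of the nitrile oxide and C6 and C2 of the alkene: C9-C6 and O4-C2 form, C6-C2 drops to a single bond, C9-N1 goes from a triple to a double bond as drawn, and N1-O4 is drawn single on both sides. The labelled atoms bear about as much charge, whatever its sign, at the transition state as at the reactant end of the path. Of every 100 steps computed alike whose labelled atoms bear about as much charge, signs aside, at the transition state, acetonitrile in the conductor-like model lowers the barrier in 47, leaves it about the same in 35 and raises it in 18: this step is one of the 18 with the higher barrier; in SMD acetonitrile raises this step's barrier.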